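`[CuH:1]<-1<-2(<-[P](C(C)C)(CC[P]2(C(C)C)C(C)C)C(C)C)<-[CH2:4]=[CH:3]1[C@H]1OC(N[C@@H]1c1ccc(OC)cc1)=O`

Begin with what the two sides of the step share. On both you find the same ring carbamate, with a methoxyphenyl group on the ring carbon that bears nitrogen, and the reacting carbons attached at the ring carbon that bears oxygen. On both you also find Cu1 with the same pair of phosphorus atoms on it, closing a ring with the metal.

Now look at the step, a copper hydride carrying an alkene that turns into a copper alkyl: `[CuH:1]<-1<-2(<-[P](C(C)C)(CC[P]2(C(C)C)C(C)C)C(C)C)<-[CH2:4]=[CH:3]1[C@H]1OC(N[C@@H]1c1ccc(OC)cc1)=O>>[Cu:1]<-1([CH2:4][CH2:3][C@H]2OC(=O)N[C@@H]2c2ccc(cc2)OC)<-[P](C(C)C)(CC[P]1(C(C)C)C(C)C)C(C)C`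

The drawing shows an insertion of an alkene into a copper-hydrogen bond that leaves copper on the end carbon. What sits on the metal? In the starting complex Cu1 bears bis(diisopropylphosphino)ethane. H1 sits on Cu1 as well, and C3 and C4 are held side-on as one alkene. C3 carries the ring carbamate, and C4 is the bare end carbon.

Which atoms move? In the drawing C3-H1 forms, and Cu1-H1 and Cu1-C3 break. The structures and energies were produced by the neural network potential OrbMol v2; the potential was trained to reproduce ωB97M-V/def2-TZVPD, and geometries and energies carry a correction from a small network, which learned at that level from related steps but from none that leave copper on the end carbon. The complex was computed as a singlet throughout.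

The drawing leaves questions open. Which way round does the alkene add? The direction of addition was fixed by the drawing and not found by the calculation, and the direction that puts Cu1 on C3 is not covered here. Does the hydride go for the alkene before anything else, say the carbonyl carbon of the ring? Whether the hydride would take another group of the molecule first was not examined.

Now for the shape, and start with the travelling hydrogen. Cu1-H1 runs from 1.59 Å at the outset to 1.63 Å at the top. At the top C3-H1 measures 1.62 Å. What about the grip of the metal? At the outset Cu1-C3 is 2.14 Å, at the top 2.10 Å. And the alkene itself? C3-C4 passes from 1.36 Å at the outset to 1.43 Å at the top. What can you say of the finish? The drawing carries it: C3 holds the former H1 and the ring, and C4 holds Cu1. Bond lengths at the end are not given, as too few were checked.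

Turn to the energies. The zero is the first minimum, in gas-phase electronic energy. The step passes over a barrier of 8.9 kcal/mol. One initial conformer underlies the barrier. Counted from the start, the final form is 16.9 kcal/mol lower. From there the alkyl faces a return barrier of 25.8 kcal/mol. Zero-point energy is not part of the electronic energies, while a hydrogen moves in this step. Last, keep the frame of this walk in view. Only this one step of the cycle was calculated.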